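In the reactant `C[N:4](O)[C:5](C)(C)[C:6](=O)[NH2:7]`, C5 is a quaternary carbon. It carries two methyl groups, the nitrogen N4 and the carbonyl carbon C6. N4 bears a methyl group and a hydroxyl group. C6 is double-bonded to oxygen and holds the amino nitrogen N7, so a primary amide sits next to a hydroxylamine nitrogen, with C5 between them.

What has changed in the product `C[N:4](O)[C:6](=O)[C:5](C)(C)[NH2:7]`? The two nitrogens have swapped partners. C5-N7 forms and N4-C6 forms, while C5-N4 breaks and C6-N7 breaks. The bond between C5 and C6 is drawn on both sides. The four labelled atoms are thus the corners of a four-membered ring at the transition state, with two nitrogens opposite each other.

How far apart are these atoms at the saddle point? The calculation places C5-N7 at 2.33 Å and N4-C6 at 1.55 Å and C5-N4 at 2.33 Å and C6-N7 at 1.47 Å at the transition state.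

Both distances to C5 come out alike, and both distances to C6 are those of bonded atoms. What do the bond orders say about this? A word on definitions: charges are IAO charges and bond orders are Wiberg bond orders in the IAO basis, at B3LYP-D3(BJ)/def2-SVP on the data set's geometries. For the forming bonds, the calculation finds that the bond order of N4-C6 at the transition state, 0.81, is larger than that of C5-N7, 0.15. For the two bonds drawn in the reactant, the bond order of C6-N7 at the transition state, 0.92, is larger than that of C5-N4, 0.11.

How far has each bond come, counted against its own change between reactant and product? For the bonds to N4: C5-N4 stands at 89% of its change in bond order at the transition state, and N4-C6 stands at 66% of its change in bond order. For the bonds to N7: C6-N7 stands at 28% of its change in bond order, and C5-N7 stands at 14% of its change in bond order.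

Which of the two bonds to N4 has come further? The calculation gives a plain answer: at the transition state, N4-C6 is less advanced than C5-N4. At C5 itself, C5-N4 is further along than C5-N7 at the transition state.

Where does the charge sit when C5 holds neither nitrogen closely? The calculation assigns a charge of 0.31 e on C5 at the transition state and a charge of -0.56 e on N7.

Does the saddle point look like one side or the other? Across the whole ring, on average the four forming and breaking bonds stand at 49% of their change in bond order, and the saddle point is central.

How high does this four-membered arrangement lie? On the convention for the energies: what follows is electronic energy at B3LYP-D3/TZVP in the gas phase wherever nothing else is named, with each barrier counted from the reactant as the data set optimised it on its own. The saddle point and the energies, at B3LYP-D3/TZVP, come from the RGD1 data set, which assigned the saddle point to this reaction with a trained classifier and reports no path followed from it at a DFT level; ours, on the data set's geometries, are the bond orders and charges, at B3LYP-D3(BJ)/def2-SVP. The calculation gives a barrier of 80.0 kcal/mol in electronic energy at B3LYP-D3/TZVP in the gas phase (above the reactant as the data set optimised it on its own).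

How do the two amides compare in energy? The calculation gives a 2.1 kcal/mol reaction energy in electronic energy at B3LYP-D3/TZVP in the gas phase (between the molecules of the two sides, each as the data set optimised it on its own).

And the way back? For the back reaction the calculation gives a reverse barrier in electronic energy at B3LYP-D3/TZVP in the gas phase (above the product as the data set optimised it on its own) that comes to 77.9 kcal/mol.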